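Notes to self on the nitrone plus cyclopropene case. Start with what sits on the reacting atoms. In the nitrone `CC(C)(C)/[CH:4]=[N+:2](/C)[O-:8]`, C4 carries a tert-butyl group and one hydrogen, N2 carries a methyl group and the formal positive charge, and O8 carries the formal negative charge. In the cyclopropene `C1[CH:3]=[CH:9]1`, C3 and C9 are the two alkene carbons, each with one hydrogen, and both are tied to the same ring methylene. That ring has three atoms as drawn.

Two new bonds are needed: C4-C3 forms and O8-C9 forms. C4-N2 drops to a single bond, and C3-C9 drops to a single bond. The new ring is made of C4, N2, O8, C9 and C3, and the three-membered ring stays attached along C3-C9. The whole step, written for one of the two paths, is `CC(C)(C)/[CH:4]=[N+:2](/C)[O-:8].C1[CH:3]=[CH:9]1>>CC(C)(C)[C@@H:4]1[N:2](C)[O:8][C@H:9]2C[C@@H:3]12`.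

The fork is purely one of shape, with the same bonds changing on both sides. The endo path gives `CN1O[C@H]2C[C@H]2[C@@H]1C(C)(C)C` and the exo path gives `CN1O[C@@H]2C[C@@H]2[C@@H]1C(C)(C)C`. The reacting atoms form a ring of five atoms at the transition state in each case.

What would one expect with the structures alone? The forecaster reasoned that the two approaches would differ only in the way the ring methylene is turned relative to the nitrone. It thought that the tert-butyl and methyl groups would weigh on both paths alike, with a slight extra penalty expected on the endo side. The forecaster argued that the methylene hydrogens in the endo arrangement should make a mildly attractive contact with the dipole. The forecaster judged that this contact would outweigh the penalty. The forecaster expected that the endo path would have the lower barrier, with a gap that should be small.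

Convention for the energies: barriers are counted from the separated molecules; unless something else is named they are given in electronic energy, in the gas phase, at ωB97M-V/def2-TZVP//B3LYP-D3(BJ)/def2-SVP. On the question of which path, the blind forecast that the endo path would have the lower barrier holds: the barrier in electronic energy above the separated molecules at ωB97M-V/def2-TZVP//B3LYP-D3(BJ)/def2-SVP in the gas phase on the endo path, 11.0 kcal/mol, is lower than that on the exo path, 14.2 kcal/mol. The blind forecast of 1.5 kcal/mol for the gap by which the endo path would lie below the other, both barriers taken in electronic energy above the separated molecules at ωB97M-V/def2-TZVP//B3LYP-D3(BJ)/def2-SVP in the gas phase, came out 1.7 kcal/mol too small, which counts as a hit.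

Stated as a difference, the barrier in electronic energy above the separated molecules at ωB97M-V/def2-TZVP//B3LYP-D3(BJ)/def2-SVP in the gas phase of the endo path lies 3.2 kcal/mol below that of the exo path. Verdict from the calculation: the endo path is favoured over the exo path, of the paths computed.

Now what sets the two saddle points apart. One definition to keep in mind: by bond order is meant the Wiberg bond order in the IAO basis, by charge the IAO charge, at B3LYP-D3(BJ)/def2-SVP. On timing of the two new bonds, at the endo transition state, C4-C3 and O8-C9 are about equally far along, and C4-C3 and O8-C9 are about equally far along at the exo transition state. On position along the path, the transition state is early in both paths. Going through the bond shares and charges one by one, the two paths are about the same in the share of its change in bond order that C4-C3 has made, the share of its change in bond order that O8-C9 has made, the charge on C4, the charge on O8 and the charge on C9, all at the transition state. The one atom that stands out is C3, where the charge on C3 at the endo transition state, -0.19 e, is more positive than that at the exo transition state, -0.22 e.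

Product side, for completeness: the reaction energy in electronic energy between the separate, relaxed molecules of the two sides at ωB97M-V/def2-TZVP//B3LYP-D3(BJ)/def2-SVP in the gas phase on the exo path, -54.9 kcal/mol, is higher than that on the endo path, -56.0 kcal/mol.

Last check, the barriers at the level of the geometries themselves: the barrier in electronic energy above the separated molecules at B3LYP-D3(BJ)/def2-SVP in the gas phase on the exo path, 9.4 kcal/mol, is higher than that on the endo path, 6.4 kcal/mol.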